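At the reactant end nothing has happened yet, and there are just two molecules to look at. One is `CC[N+:3](=[CH2:1])[O-:7]`: a methylene carbon, C1, doubly bonded to a positively charged nitrogen, N3, which also carries an ethyl group and the negatively charged oxygen O7. The other is `O=C(C(F)(F)F)[CH:4]=[CH2:2]`: an alkene made of C4 and the terminal methylene C2, where C4 bears the ketone carbonyl and the trifluoromethyl group sits on the other side of that carbonyl.

The product is `CC[N:3]1[CH2:1][C@@H:4](C(=O)C(F)(F)F)[CH2:2][O:7]1`, a saturated ring of five atoms. Reading the two sides against each other gives the list of changes. C1-C4 forms. O7-C2 forms. C1-N3 drops to a single bond, and C4-C2 drops to a single bond as well. In the ring, the carbon that carries the trifluoroacetyl group ends up next to the methylene that came from C1, while the oxygen ends up on the former alkene terminus. The calculation has the reacting atoms in a ring of five atoms at the transition state, in the endo arrangement, with the ketone carbonyl s-cis to the reacting C4-C2 double bond.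

That leaves the things a drawing cannot tell me. How high is the climb? Where on the way does the top lie? Do the carbon-carbon and the carbon-oxygen bond close as a pair, or one after the other?

Two conventions are needed to read what comes next. For the bonds, bond orders are Wiberg bond orders in the IAO basis and charges are IAO charges. For the energies, unless something else is named, an energy here is an electronic energy at B3LYP-D3(BJ)/def2-SVP in the gas phase, and a barrier is counted from the complex of the two partners.

Now the height. The computed path has a 6.8 kcal/mol barrier in electronic energy above the complex of the two partners at B3LYP-D3(BJ)/def2-SVP in the gas phase. A single-point check on the same geometry returns a 6.8 kcal/mol barrier in electronic energy above the complex of the two partners at ωB97M-V/def2-TZVP//B3LYP-D3(BJ)/def2-SVP in the gas phase.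

As for the position of the top, the transition state lies at 45% of the stretch of the path in which the bonds change.

The place to look next is just past that point, and the thing to look at there is the pair of new contacts, one at each end of the three-atom unit C1, N3, O7. What are the two distances, and what bond order goes with each? In the calculation, 51% into the stretch of the path in which the bonds change, the electronic energy at B3LYP-D3(BJ)/def2-SVP in the gas phase stands at 6.5 kcal/mol above the complex of the two partners; C1-C4 is 2.40 Å long (bond order 0.27), O7-C2 is 1.68 Å long (0.66).

That point gives the two bonds side by side at one spot only. For the sequence over the whole way, along the path C1-C4 lags behind O7-C2.

What remains is the product end. The ring is drawn with two ordinary single bonds at these positions, and the question is what the two contacts look like as the bond changes run out, and where the energy stands relative to the starting complex. Right at the end of the stretch, 99% into the stretch of the path in which the bonds change, the electronic energy at B3LYP-D3(BJ)/def2-SVP in the gas phase stands at 11.5 kcal/mol below the complex of the two partners; C1-C4 is 1.66 Å long (bond order 0.85), O7-C2 is 1.46 Å long (0.93).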